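`CCc1ccc([N:6]2[CH2:8][C:3]2(C#N)C#N)cc1`

The bonds to look at are C3-C8 and N6-C8, both in the ring on the left of `CCc1ccc([N:6]2[CH2:8][C:3]2(C#N)C#N)cc1>>CCc1ccc([N+:6](=[CH2:8])[C-:3](C#N)C#N)cc1`. As drawn, from left to right, this step is a ring opening of an aziridine to an azomethine ylide.

The reactant is a single neutral molecule with no formal charge anywhere, built around a three-membered ring of one nitrogen and two carbons: N6, C3 and C8. N6 is the ring nitrogen. Outside the ring it carries an aryl group, a benzene ring with an ethyl group in the position para to N6, and it bears no hydrogen. C8 is the ring methylene, with two hydrogens and its bonds to N6 and C3. C3 bears no hydrogen at all: its two bonds outside the ring go to two cyano groups, so both cyano groups sit on one carbon.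

This is one molecule in and one molecule out: nothing is added, nothing leaves, and the atoms on both sides are the same. C3-C8 breaks, and the three-membered ring is lost. N6-C8 rises to a double bond. The third side of the ring, the link from the nitrogen to the dicyano carbon, stays in place, so the product is an open chain of C8, N6 and C3. C8 is now a methylene end, with its two hydrogens. N6 bears a formal positive charge beside its aryl group, and C3 bears a formal negative charge between its two cyano groups. The ethyl group, the benzene ring and both cyano groups are drawn alike on both sides.

Barriers from the reactant at its lowest located minimum, in electronic energy, in the gas phase, on geometries optimised at B3LYP-D3(BJ)/def2-SVP. The barrier of this step: 24.1 kcal/mol at B3LYP-D3(BJ)/def2-SVP; 32.1 kcal/mol at ωB97M-V/def2-TZVP; the move, +8.0 kcal/mol. The 57 steps of its class computed alike show +8.1 kcal/mol in the median for that change, eight of ten between +7.3 kcal/mol and +8.3 kcal/mol: this step lies inside that span. For a next step of this class computed alike: add the class's median to the barrier at B3LYP-D3(BJ)/def2-SVP and allow for 0.8 kcal/mol: so near the sum came to the barrier at ωB97M-V/def2-TZVP in eight of ten or more of these steps. Held against this step: the sum, 32.2 kcal/mol, lies 0.1 kcal/mol from the barrier at ωB97M-V/def2-TZVP, 32.1 kcal/mol: inside the allowance.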